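Look first at what sits on the reacting atoms. In the azide `COC[N:4]=[N+:3]=[N-:8]`, N4 carries a methoxymethyl group and N8 is the bare end of the chain. In the alkyne `COC(=O)OC[C:9]#[CH:6]`, C6 carries a hydrogen, and C9 carries a methylene that leads on to the carbonate group. The drawn product is `COC[n:4]1[n:3][n:8][c:9](COC(=O)OC)[cH:6]1`. As drawn, from left to right, this step is a 1,3-dipolar cycloaddition of an azide to an alkyne. Two bonds form, N4-C6 and N8-C9. The product holds a five-membered ring made of three nitrogen atoms and two carbon atoms.

What should a chemist make of those groups? The forecaster judged that the methoxymethyl group would act as a plain alkyl substituent on the azide. It reasoned that the methylene would insulate the carbonate group from the triple bond. The forecaster concluded that neither partner was activated. It expected a barrier above what an electron-poor alkyne would show. For the overall change, the forecaster reasoned that two pi bonds would be traded for two sigma bonds and a triazole ring. It expected the step to run downhill, and it thought that the new ring would push it further.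

Now the climb to the saddle point. Here the level is ωB97M-V/def2-TZVP//B3LYP-D3(BJ)/def2-SVP in the gas phase, energies are told in electronic energy and a barrier is measured from the separated molecules, save where something else is named. The calculation arrives at a barrier of 16.9 kcal/mol at ωB97M-V/def2-TZVP//B3LYP-D3(BJ)/def2-SVP in the gas phase, in electronic energy, above the separated molecules. The blind forecast of 25.0 kcal/mol for the barrier in electronic energy above the separated molecules at ωB97M-V/def2-TZVP//B3LYP-D3(BJ)/def2-SVP in the gas phase proved 8.1 kcal/mol too high.

That count starts from the two molecules apart. The two partners can also meet as a complex, and the saddle point then stands at a barrier of 22.6 kcal/mol at ωB97M-V/def2-TZVP//B3LYP-D3(BJ)/def2-SVP in the gas phase, in electronic energy, above the complex of the two partners. Next comes the gap between those two starting points, taken on the geometry's own level. Counted from the complex of the two partners the barrier in electronic energy at B3LYP-D3(BJ)/def2-SVP in the gas phase is 8.9 kcal/mol higher than counted from the separated molecules. One caution: in a basis of this size each partner borrows the other's basis functions once the two are close, which lowers the complex and the transition state by a few kcal/mol against the separated molecules (basis-set superposition).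

Now keep the structures and change the method. Level after level on the same structures (the saddle point and the minima on both sides, from B3LYP-D3(BJ)/def2-SVP), the barrier in electronic energy above the separated molecules in the gas phase reads 11.2 kcal/mol at B3LYP-D3(BJ)/def2-SVP, 10.3 kcal/mol at B3LYP-D3(BJ)/6-31G(d), 15.5 kcal/mol at B3LYP-D3(BJ)/def2-TZVP, 10.9 kcal/mol at PBE0-D3(BJ)/def2-SVP and 16.9 kcal/mol at ωB97M-V/def2-TZVP. One by one, set against B3LYP-D3(BJ)/def2-SVP, B3LYP-D3(BJ)/6-31G(d)//B3LYP-D3(BJ)/def2-SVP moves the barrier, counted from the separated molecules, by 0.9 kcal/mol: the two values count as about the same; both barriers are in electronic energy in the gas phase. Next, set against B3LYP-D3(BJ)/def2-SVP, B3LYP-D3(BJ)/def2-TZVP//B3LYP-D3(BJ)/def2-SVP raises the barrier, counted from the separated molecules, by 4.3 kcal/mol; both barriers are in electronic energy in the gas phase. For the remaining level, set against B3LYP-D3(BJ)/def2-SVP, PBE0-D3(BJ)/def2-SVP//B3LYP-D3(BJ)/def2-SVP moves the barrier, counted from the separated molecules, by 0.3 kcal/mol: the two values count as about the same; both barriers are in electronic energy in the gas phase.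

Solvent comes last. Going from the gas phase to a conductor-like polarizable continuum model of acetonitrile at B3LYP-D3(BJ)/def2-SVP, in electronic energy, raises the barrier, counted from the separated molecules, by 2.1 kcal/mol. With the second model of that solvent, going from the gas phase to the SMD (solvation model based on density) continuum model of acetonitrile at B3LYP-D3(BJ)/def2-SVP, in electronic energy, moves the barrier, counted from the separated molecules, by 0.9 kcal/mol: the two values count as about the same. Turning to the other solvent, going from the gas phase to a conductor-like polarizable continuum model of toluene at B3LYP-D3(BJ)/def2-SVP, in electronic energy, raises the barrier, counted from the separated molecules, by 1.2 kcal/mol. Its second model gives this line: going from the gas phase to the SMD (solvation model based on density) continuum model of toluene at B3LYP-D3(BJ)/def2-SVP, in electronic energy, moves the barrier, counted from the separated molecules, by 0.0 kcal/mol: the two values count as about the same.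

That leaves the far end of the path, where the ring stands finished. The path closes with a -68.9 kcal/mol reaction energy at ωB97M-V/def2-TZVP//B3LYP-D3(BJ)/def2-SVP in the gas phase, in electronic energy, between the minima at the two ends of the path. The geometry's own level shows a -65.9 kcal/mol reaction energy at B3LYP-D3(BJ)/def2-SVP in the gas phase, in electronic energy, between the minima at the two ends of the path. The separate molecules show a -78.5 kcal/mol reaction energy at ωB97M-V/def2-TZVP//B3LYP-D3(BJ)/def2-SVP in the gas phase, in electronic energy, between the separate, relaxed molecules of the two sides. The blind forecast of -62.0 kcal/mol for the reaction energy in electronic energy between the separate, relaxed molecules of the two sides at ωB97M-V/def2-TZVP//B3LYP-D3(BJ)/def2-SVP in the gas phase proved 16.5 kcal/mol too high.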